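Which bonds have to be made and broken in `C/[N:6]=[C:9](\C)[O:4][c:8]1ccc(-c2ccco2)cc1>>C[N:6]([C:9](C)=[O:4])[c:8]1ccc(-c2ccco2)cc1`, and what can I say about its barrier?

The bond to be made is C8-N6, and the bond to be broken is C8-O4. As drawn, from left to right, this step is a Chapman rearrangement.

Let us take the reactant group by group. It is an aryl imidate, and its centre is C9, which bears a methyl group, a double bond to N6 and a single bond to O4. N6 carries a methyl group of its own and has C9 as its one other neighbour. As drawn, the double bond between N6 and C9 has its two methyl groups on the same side, which places O4 opposite the methyl group on N6. O4 links C9 to C8. C8 is a carbon of a six-membered benzene ring. Across that ring from C8, in the para position, stands a furan group, a five-membered ring joined through the carbon next to its oxygen.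

O4 and N6 are both bonded to C9, so the aryl group changes from one neighbour of C9 to the other, while C9 keeps both of them. C8-O4 breaks and C8-N6 forms. O4-C9 rises to a double bond, and C9-N6 drops to a single bond. The product is a tertiary amide: N6 now bears the methyl group, the aryl ring and C9, each through a single bond, and O4 is a carbonyl oxygen on C9.

Counted from the reactant at its lowest located minimum: electronic energies, gas phase, geometries from B3LYP-D3(BJ)/def2-SVP throughout. This step's barrier is 40.1 kcal/mol at B3LYP-D3(BJ)/def2-SVP and 40.3 kcal/mol at ωB97M-V/def2-TZVP: it moves by +0.2 kcal/mol. In its class, 102 steps computed alike, the same change comes to +0.3 kcal/mol in the median and to between -0.8 kcal/mol and +1.2 kcal/mol in eight of ten: this step lies inside that span. A small median move, +0.3 kcal/mol: on a next step of this class computed alike allow for 1.1 kcal/mol around the barrier at B3LYP-D3(BJ)/def2-SVP with the median added: so near the sum came to the barrier at ωB97M-V/def2-TZVP in eight of ten or more of these steps. For this step too the sum came within the allowance: 40.4 kcal/mol, 0.1 kcal/mol from its barrier at ωB97M-V/def2-TZVP.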